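What happens to the end group on this ring when the molecule rearranges?

Good question, and we can take it slowly. Start at the reactant end of the path, with the step as drawn: `c1cc(-c2cc[c:3]([N+:2]#[C-:8])cc2)ccn1>>c1cc(-c2cc[c:3]([C:8]#[N:2])cc2)ccn1`. Read the left side with care. Two six-membered rings are joined by a single bond; one ring is all carbon, the other holds one nitrogen. C3 stands in the all-carbon ring and holds N2, which carries a formal positive charge. N2 is joined by a triple bond to C8, the terminal atom, which carries a formal negative charge. Now read the right side. C3 holds C8, C8 is joined by a triple bond to N2, and N2 is the terminal atom, with neither atom charged.

The step drawn here, read from left to right, is a rearrangement of an isocyanide to a nitrile.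

Follow C8 with your finger: on the left it is bonded to N2 alone, on the right to both N2 and C3. N2 goes the other way: on the left it has C3 and C8 as neighbours, on the right C8 alone. Both sides hold the same atoms, and nothing comes in from outside. So two bonds change. C3-C8 forms and C3-N2 breaks. No bond of the second ring is among them.

That leaves three things to ask. How high does the path climb? Where along the path does the transition state lie? And do the two bonds change together, or one after the other?

Two conventions for our walk: what follows is electronic energy at B3LYP-D3(BJ)/def2-SVP in the gas phase wherever nothing else is named, with each barrier counted from the minimum at the reactant end of the path. Also, by bond order is meant the Wiberg bond order in the IAO basis, by charge the IAO charge.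

Go up the path now and stop at its top. Look there at the two distances from C3, one to C8 and one to N2. The transition state comes at 63% of the stretch of the path in which the bonds change. At that point, 63% into the stretch of the path in which the bonds change, the electronic energy at B3LYP-D3(BJ)/def2-SVP in the gas phase stands at 42.1 kcal/mol above the minimum at the reactant end of the path; C3-C8 is 1.63 Å long (bond order 0.69), C3-N2 is 1.78 Å long (0.45). Judged by how far the bond changes have come, the transition state is late.

The climb to this saddle point comes out as a barrier in electronic energy above the minimum at the reactant end of the path at B3LYP-D3(BJ)/def2-SVP in the gas phase that comes to 42.1 kcal/mol. Next to it stands a barrier in electronic energy above the minimum at the reactant end of the path at ωB97M-V/def2-TZVP//B3LYP-D3(BJ)/def2-SVP in the gas phase that comes to 37.2 kcal/mol.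

Now take the two bonds and their timing. Along the path the bonds change in one stage. C3-C8 is half changed at 53% of the stretch of the path in which the bonds change, and C3-N2 is half changed at 57% of that stretch.

Move on along the path past the top and keep your eye on the same three atoms, C3, C8 and N2. At the next stop, 97% into the stretch of the path in which the bonds change, the electronic energy at B3LYP-D3(BJ)/def2-SVP in the gas phase stands at 22.2 kcal/mol above the minimum at the reactant end of the path; C3-C8 is 1.48 Å long (bond order 0.99), C3-N2 is 2.20 Å long (0.06).

The point at 97% of that stretch is not the path's end: its energy stands 41.4 kcal/mol above the minimum at the product end of the path. The step as a whole comes out with a reaction energy of -19.2 kcal/mol in electronic energy between the minima at the two ends of the path at B3LYP-D3(BJ)/def2-SVP in the gas phase.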